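What the forecaster could see: the drawn structures and the bonds that change. What it could not see: any number from the calculation.

The reaction as drawn: `c1c2ccccc2ncc1C1C[C@@H]2C[C@H](C=1)[N:7](C2)Cc1ccccc1.[CH3:9][Br:8]>>C1=C(c2cnc3ccccc3c2)C[C@@H]2C[C@H]1[N@+:7](Cc1ccccc1)([CH3:9])C2.[Br-:8]`.

As drawn, the step is an SN2 attack on an alkyl halide by a tertiary amine.

Reading the left side, N7 carries the benzyl group and two ring carbons. One of those ring carbons is a methylene and the other is a bridgehead, and the bridgehead is bonded to the ring's carbon-carbon double bond. The far carbon of that double bond carries a quinoline unit. C9 is the methyl carbon of the bromomethane, bonded to three hydrogens and Br8. N7-C9 forms and C9-Br8 breaks. On the right, N7 carries a positive formal charge and Br8 appears as bromide.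

The forecaster pictured the lone pair on N7 attacking C9 from behind. It reasoned that a methyl carbon and a good leaving group should help. Tying two substituents of N7 back into the bicyclic frame should keep the lone pair exposed. The amine should then be more nucleophilic than an open-chain one of similar size. The forecaster thought the large, polarisable substrate should be attracted to the dipolar transition state. It expected that attraction to lower the apparent barrier compared with small amines. For the geometry, the forecaster pictured a late transition state with considerable charge separation. It expected C9-Br8 to be clearly stretched at that point. It expected N7-C9 to stay clearly longer than a finished bond.

Now the calculation.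

Both geometries and energies are those of OrbMol v2, a neural network potential.

The scale is gas-phase electronic energy, from the separate molecules, except where stated.

For the height of the climb, the computation shows an 18.3 kcal/mol barrier. The path was followed from one starting conformer.

The blind guess of 13.0 kcal/mol for the barrier came out 5.3 kcal/mol too low.

Next, the bonds at the saddle point. Wiberg bond orders and charges come from GFN2-xTB. The computed structure shows an N7-C9 bond order of 0.33 at the saddle point, beside a C9-Br8 bond order of 0.61. By these bond orders, the saddle point lies earlier than the guess of a late transition state implied. Around C9 the geometry has N7-C9-Br8 at 177° in the transition state.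

Now the lengths, with C9-Br8 taken up here. The bromomethane has C9-Br8 at 1.94 Å at the reactant end, and the saddle point has C9-Br8 measuring 2.41 Å at the saddle point.

The forecast of 2.45 Å for C9-Br8 proved 0.04 Å too long.

Then N7-C9. The product has an N7-C9 distance of 1.49 Å at the end of the path, and the saddle point has an N7-C9 length of 2.02 Å at the saddle point.

The guess of 2.08 Å for N7-C9 ended up 0.06 Å too long. The potential stands in for ωB97M-V in def2-TZVPD.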